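`[CH:7]#[N+:1][NH-:8].C[C:3]#[C:2]c1ccoc1`

The ring to look at is the one the reacting atoms form at the saddle point: five atoms, C7, N1, N8, C3 and C2, taken from `[CH:7]#[N+:1][NH-:8].C[C:3]#[C:2]c1ccoc1>>C[c:3]1[nH:8][n:1][cH:7][c:2]1-c1ccoc1`. What can be read from the drawing? `[CH:7]#[N+:1][NH-:8]` supplies C7, N1 and N8 as a chain, and `C[C:3]#[C:2]c1ccoc1` supplies C2 and C3, the two carbons of its triple bond, with a methyl group on C3 and a furan ring on C2. The drawn product `C[c:3]1[nH:8][n:1][cH:7][c:2]1-c1ccoc1` tells which new bonds are needed: C7-C2 forms, and N8-C3 forms. The step drawn here, read from left to right, is a 1,3-dipolar cycloaddition of a nitrile imine to an alkyne.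

A barrier for this step means nothing until its level is named, so the sceptic's opening demand is to know where each number comes from. The saddle point and the minima on both sides were optimised at B3LYP-D3(BJ)/def2-SVP; three other levels enter as single points on those geometries. For what comes, energies are given in electronic energy at B3LYP-D3(BJ)/def2-SVP in the gas phase and a barrier is counted from the separated molecules, unless something else is named. Two questions stay open. What does each other level do to the barrier, and in which direction? And how high does the barrier stand at each of them?

Take the shifts one level at a time. The opening test is B3LYP/6-31G(d). Set against B3LYP-D3(BJ)/def2-SVP, B3LYP/6-31G(d)//B3LYP-D3(BJ)/def2-SVP raises the barrier, counted from the separated molecules, by 4.4 kcal/mol; both barriers are in electronic energy in the gas phase. What then of B3LYP-D3(BJ)/6-31G(d)? Set against B3LYP-D3(BJ)/def2-SVP, B3LYP-D3(BJ)/6-31G(d)//B3LYP-D3(BJ)/def2-SVP lowers the barrier, counted from the separated molecules, by 1.6 kcal/mol; both barriers are in electronic energy in the gas phase. One level remains to be tested, B3LYP-D3(BJ)/def2-TZVP. Set against B3LYP-D3(BJ)/def2-SVP, B3LYP-D3(BJ)/def2-TZVP//B3LYP-D3(BJ)/def2-SVP raises the barrier, counted from the separated molecules, by 2.0 kcal/mol; both barriers are in electronic energy in the gas phase.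

Shifts leave the heights unstated, and anyone quoting a barrier needs the values themselves, level by level. On the geometries optimised at B3LYP-D3(BJ)/def2-SVP, the saddle point's and those of the minima on both sides, the barrier in electronic energy above the separated molecules in the gas phase comes to 9.0 kcal/mol at B3LYP-D3(BJ)/def2-SVP, 13.4 kcal/mol at B3LYP/6-31G(d), 7.4 kcal/mol at B3LYP-D3(BJ)/6-31G(d) and 11.0 kcal/mol at B3LYP-D3(BJ)/def2-TZVP.

The other end of the path has to be asked about separately. What lies between the starting molecules and `Cc1[nH]ncc1-c1ccoc1`? With the levels in the same order, the calculation puts a -106.9 kcal/mol reaction energy between the separate, relaxed molecules of the two sides, in electronic energy at B3LYP-D3(BJ)/def2-SVP in the gas phase. Beside it stands a -100.8 kcal/mol reaction energy between the separate, relaxed molecules of the two sides, in electronic energy at B3LYP/6-31G(d)//B3LYP-D3(BJ)/def2-SVP in the gas phase. Next comes a -107.5 kcal/mol reaction energy between the separate, relaxed molecules of the two sides, in electronic energy at B3LYP-D3(BJ)/6-31G(d)//B3LYP-D3(BJ)/def2-SVP in the gas phase. The fourth level of the set brings a -99.0 kcal/mol reaction energy between the separate, relaxed molecules of the two sides, in electronic energy at B3LYP-D3(BJ)/def2-TZVP//B3LYP-D3(BJ)/def2-SVP in the gas phase.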